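`O=c1o[cH:1][cH:2][cH:5][cH:6]1.CC(=O)O[CH:3]=[CH2:8]>>CC(=O)O[C@H:3]1[C@@H:6]2C(=O)O[C@@H:1]([CH:2]=[CH:5]2)[CH2:8]1`

`O=c1o[cH:1][cH:2][cH:5][cH:6]1.Cc1ccc([CH:3]=[CH2:8])cc1>>Cc1ccc([C@H:3]2[C@@H:6]3C(=O)O[C@@H:1]([CH:2]=[CH:5]3)[CH2:8]2)cc1`

As drawn, from left to right, either reaction is a Diels-Alder reaction of a 2-pyrone with an alkene.

In both reactions the diene is the same molecule, the pyrone, a six-membered unsaturated lactone whose ring holds one oxygen atom and a carbonyl carbon. Its four remaining ring atoms run C1, C2, C5, C6: C1 is bonded to the ring oxygen, C6 to the carbonyl carbon, and the drawing has double bonds at C2-C1 and C6-C5. Also common to both is the alkene's pair of reacting carbons, C3 and C8, with C8 an unsubstituted methylene end. The bond changes are identical: C6-C3 forms, C1-C8 forms, and no bond breaks. C2-C1, C6-C5 and C3-C8 each drop to a single bond, and C5-C2 rises to a double bond.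

The one group that is changed sits directly on C3, an atom that gains a bond. In the acetoxy member the alkene is vinyl acetate, and C3 carries the acetoxy group through its single-bonded oxygen atom. In the 4-methylphenyl member the alkene is para-methylstyrene, and C3 carries a benzene ring through a ring carbon, with the methyl group at the ring position opposite that carbon.

Each product is a bicyclic lactone in which a new six-membered carbocycle has closed. C1 and C6 are its bridgeheads, linked by three bridges: C2 and C5; C8 and C3; and the ring oxygen with the carbonyl carbon.

No structure is optimised anew for the other kind of energy: geometries and harmonic frequencies are those of B3LYP-D3(BJ)/def2-SVP; every barrier below is computed at B3LYP-D3(BJ)/def2-SVP in the gas phase; the zero of both barriers is the separated molecules; gaps of 1.0 kcal/mol or less are left uncalled; the free energies are for 298.15 K, each molecule taken as an ideal gas at 1 atm; from two separated molecules a barrier in free energy also counts the free motion that is lost when the two move as one at the saddle point, which the electronic energy leaves out. The acetoxy member's barrier stands at 16.0 kcal/mol and the 4-methylphenyl member's at 13.3 kcal/mol in electronic energy, a gap of 2.7 kcal/mol with the 4-methylphenyl member as the lower. For the acetoxy member the barrier in free energy is 30.7 kcal/mol, for the 4-methylphenyl member it is 28.2 kcal/mol: the 4-methylphenyl member has the lower barrier, by 2.5 kcal/mol. The change from electronic energy to free energy moves the acetoxy member's barrier by +14.7 kcal/mol and the 4-methylphenyl member's by +14.9 kcal/mol; the gap between the two, counted as the 4-methylphenyl member's barrier less the acetoxy member's, changes from -2.7 kcal/mol to -2.5 kcal/mol, by 0.2 kcal/mol. For the 183 pairs counted in this class, which 132 reactions make up, barriers move by 15.0 kcal/mol in the median, gaps by 0.4 kcal/mol, each taken without its sign; in eight of ten pairs the gap moves by 0.7 kcal/mol at most; where the gap is called in electronic energy, in 132 pairs, the order holds in free energy in 119, turns in 1 and is too close to call in 12; this pair is one of those counted. For a further pair of this class, the gap in electronic energy stands for the gap in free energy, give or take 0.7 kcal/mol in eight cases of ten; against a gap's 0.4 kcal/mol, a barrier's own median move is 15.0 kcal/mol: twice as much or more; how true the harmonic treatment is lies outside these numbers. Worked on this pair: a move of 0.2 kcal/mol, within the allowance of 0.7 kcal/mol; and the order stands: the lower barrier is the 4-methylphenyl member's in electronic energy and in free energy.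

How often such an estimate holds was counted on some computed cases of the class; for further cases it may hold less often.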